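At the reactant end of the path, before any bond has started to change, two separate molecules are present. The reaction as drawn is `C[c:6]1[cH:2][cH:9]c(=O)o[cH:1]1.C[C:8]#[C:7]Br>>C[C:6]1=[CH:2][C@H:9]2C(=O)O[C@@H:1]1[C:7](Br)=[C:8]2C`. The step drawn here, read from left to right, is a Diels-Alder reaction of a 2-pyrone with an alkyne.

What is the ring partner? The pyrone `C[c:6]1[cH:2][cH:9]c(=O)o[cH:1]1` is a six-membered ring of five carbons and one oxygen, and one of the ring carbons carries a carbonyl oxygen. Going round the ring from that carbonyl carbon, the atoms run C9, C2, C6, C1 and then the ring oxygen, which is bonded to the carbonyl carbon.

What is the other partner? The alkyne `C[C:8]#[C:7]Br` holds its triple bond between C8 and C7. Each of these two carbons carries one group.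

What sits on and beside the reacting atoms? C9 bears a hydrogen and is bonded to the carbonyl carbon. C1 bears a hydrogen and is bonded to the ring oxygen. C2 bears a hydrogen. C6, which stands next to C1, bears a methyl group. On the alkyne, C8 bears a methyl group and C7 bears a bromine atom.

Which bonds form? Two new bonds form between the molecules: C9-C8 forms, and C1-C7 forms. The methyl-bearing alkyne carbon thus joins the ring carbon beside the carbonyl carbon, and the bromine-bearing alkyne carbon joins the ring carbon beside the ring oxygen.

Which bonds change their order? In the former pyrone ring, C2-C6 rises to a double bond, while C9-C2 drops to a single bond and C6-C1 drops to a single bond. The triple bond C8-C7 drops to a double bond.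

Does any bond break? As drawn, none does. The carbonyl carbon stays bonded to C9 and to the ring oxygen, and the ring oxygen stays bonded to C1.

What stands at the product end? The structure `C[C:6]1=[CH:2][C@H:9]2C(=O)O[C@@H:1]1[C:7](Br)=[C:8]2C` is a bridged bicycle with C9 and C1 as its bridgeheads, each still bearing its hydrogen. Three bridges of two atoms each link these bridgeheads: C2 and C6, joined by a double bond; C8 and C7, joined by a double bond; and the carbonyl carbon and the oxygen of the ester group. The methyl groups remain on C6 and C8, and the bromine atom remains on C7.

How far a bond has come means the share that it has made of its change in Wiberg bond order between the path's two ends; energies are electronic, at B3LYP-D3(BJ)/def2-SVP, in the gas phase, counted from the complex of the two partners. This step's barrier is 26.3 kcal/mol and its reaction energy -35.1 kcal/mol. At the saddle point C9-C8 measures 2.47 Å (bond order 0.23) and C1-C7 measures 2.11 Å (bond order 0.38).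

The 157 steps of its class, computed alike, have a median of 33% for how far the two forming bonds have come at the saddle point, and eight of ten lie between 31% and 35%; here it is 31% on the mean: this step lies at the lower edge of that span, within a point of its end. Of these steps the half with a reaction energy of -31.9 kcal/mol or under has its saddle points at a median of 32%, the other half at 34%: in this class the bonds have come less far at the saddle points of the more downhill steps; this step is of the more downhill half. Three classes computed alike, in the order of their median reaction energies, each with that median and with the median of how far the bonds have come at its saddle points: 88 steps of the kind an allylboration of an aldehyde: -35.9 kcal/mol, 38%; this step's own class, 157 steps: -31.9 kcal/mol, 33%; 54 steps of the kind a loss of dinitrogen from a diazirine to a carbene: +2.2 kcal/mol, 37%. On a next step of this step's class allow for 2 points to either side of the class's median: eight of ten or more of its steps lie within that; less far the more downhill that next step is. At the more reliable ωB97M-V/def2-TZVP the median reaction energy for the loss of dinitrogen from a diazirine to a carbene would be about -3 kcal/mol in place of +2.2 kcal/mol, so over half of the steps counted for it are downhill, not uphill.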